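Looking at `C[c:11]1[n:1][n:8][cH:3][n:9][n:6]1.Cl[C:5]#[CH:7]>>C[C@:11]12[N:1]=[N:8][C@H:3]([N:9]=[N:6]1)[CH:7]=[C:5]2Cl`, how far does the barrier of this step move between two kinds of calculation, and what should I allow for on a next step of the same class?

Two bonds have to be made, C11-C5 and C3-C7, and the drawing marks none as broken outright. The step drawn here, read from left to right, is a Diels-Alder reaction of an azine with an alkyne. The azine is `C[c:11]1[n:1][n:8][cH:3][n:9][n:6]1`, a six-membered ring that reads C11, N1, N8, C3, N9, N6. C11 bears the methyl group and C3 bears a hydrogen, and these two carbons stand across the ring from each other. The alkyne is `[CH:7]#[C:5]Cl`, where C5 bears the chlorine and C7 bears a hydrogen. C5 bonds to C11, and C7 bonds to C3. The triple bond C5-C7 becomes a double bond. C11-N1, C11-N6, N8-C3 and N9-C3 each drop to a single bond, while N1-N8 and N6-N9 each rise to a double bond. The product is `C[C@:11]12[N:6]=[N:9][C@H:3]([CH:7]=[C:5]1Cl)[N:8]=[N:1]2`, a bicyclic molecule in which C11 and C3 are bridgeheads linked by three two-atom bridges.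

On geometries from B3LYP-D3(BJ)/def2-SVP throughout: electronic energies in the gas phase, with barriers from the separated molecules. Between M06-2X/def2-TZVP and ωB97M-V/def2-TZVP this step's barrier moves by +0.1 kcal/mol: from 20.3 kcal/mol to 20.4 kcal/mol. In its class 182 steps are computed alike, median move -0.2 kcal/mol; eight of ten are found in the span from -0.7 kcal/mol to +0.2 kcal/mol: this step lies inside that span. Little comes from the class's median move, -0.2 kcal/mol, so look to the allowance; take what M06-2X/def2-TZVP gives for the barrier of a next step computed alike, add the class's median, and the result estimates the ωB97M-V/def2-TZVP barrier within an allowance of 0.5 kcal/mol: the sum lay that near in eight of ten or more of the steps counted. Left as they are, this step's two barriers are 0.1 kcal/mol apart; after the median is added the sum, 20.1 kcal/mol, stands 0.3 kcal/mol away, within the allowance; on this step the median added makes the miss larger, not smaller. This step is one of the 182 steps counted.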